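In the step `CC(=O)[N-:1]/[N+:9](C)=[N:5]/C.C/[CH:4]=[CH:2]/C>>CC(=O)[N:1]1[N:9](C)[N:5](C)[C@@H:4](C)[C@@H:2]1C`, N1 carries an acetyl group and the formal negative charge, N5 carries a methyl group, and the central N9 carries a methyl group and the formal positive charge. Each of the alkene carbons C2 and C4 carries one methyl group and one hydrogen.

The step drawn here, read from left to right, is a 1,3-dipolar cycloaddition of an azimine to an alkene. Partner A is `C/[N:5]=[N+:9](\C)[N-:1]C(C)=O`, which bears N1, N5 and N9, and partner B is `C/[CH:4]=[CH:2]/C`, which bears C2 and C4. Two bonds form, N5-C4 and N1-C2, and they close a ring of five atoms through N1, N9, N5, C4 and C2. In the drawing, C4-C2 drops to a single bond and N5-N9 drops to a single bond.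

The forecaster reasoned that any difference between the forming bonds had to come from the nitrogen ends, since the alkene carbons were identical. It reasoned that bonding at N1 would cost the conjugation of that atom's negative charge with the acetyl group. It judged N5 the more available end, with a localised lone pair and only a methyl group on it. From this one would expect N5-C4 to run ahead of N1-C2 at the transition state, with N5-C4 clearly the shorter of the two. On the barrier, the forecaster reasoned that a reactive dipole would be slowed by an unactivated alkene whose methyl groups added cost at both ends. It expected the acetyl group to steady the dipole in its ground state and so to add to the climb from the complex.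

The first question is the length of each forming bond at the saddle point. The optimised structure, with a single imaginary frequency of 341i cm-1, has 2.18 Å for N5-C4 and 2.19 Å for N1-C2 at the transition state. The forecast of 2.12 Å for N5-C4 is 0.06 Å shorter than the calculated value and counts as a hit. The forecast of 2.38 Å for N1-C2 is 0.19 Å longer than the calculated value. The product end of the path has N5-C4 at 1.47 Å at the product end of the path and N1-C2 at 1.48 Å.

The next question concerns the course of the bond changes. Along the path the bonds change in one stage, and along the path N5-C4 and N1-C2 change together. Bond orders are Wiberg bond orders in the IAO basis and charges are IAO charges, at B3LYP-D3(BJ)/def2-SVP. The two forming bonds show an N5-C4 bond order of 0.35 at the transition state and an N1-C2 bond order of 0.32. The bonds within the partners stand at a C4-C2 bond order of 1.51, an N5-N9 bond order of 1.30 and an N9-N1 bond order of 1.22. On average the two forming bonds stand at 34% of their change in bond order, and the transition state is early. The blind forecast that N5-C4 would be further along than N1-C2 at the transition state does not hold: at the transition state, N5-C4 and N1-C2 are about equally far along.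

Unless something else is named, an energy here is an electronic energy at PBE0-D3(BJ)/def2-TZVP on geometries from B3LYP-D3(BJ)/def2-SVP in the gas phase, and a barrier is counted from the complex of the two partners. Which partner gives electrons on the way to the saddle point? In the calculation, partner B has given up 0.09 e of charge at the transition state, and partner A has taken up 0.09 e of charge at the transition state. For the frontier orbitals, the gap from the HOMO of partner B to the LUMO of partner A at B3LYP-D3(BJ)/def2-SVP, 4.8 eV, is smaller than the gap from the HOMO of partner A to the LUMO of partner B at B3LYP-D3(BJ)/def2-SVP, 7.1 eV.

What does it cost to bend each partner into shape? The electronic distortion energy of partner B at B3LYP-D3(BJ)/def2-SVP in the gas phase, 7.6 kcal/mol, is smaller than that of partner A, 14.0 kcal/mol. Against these costs stands an electronic interaction energy of -17.7 kcal/mol between the two distorted partners at the transition state at B3LYP-D3(BJ)/def2-SVP in the gas phase.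

How high is the step from the complex? The climb comes out as a barrier in electronic energy above the complex of the two partners at PBE0-D3(BJ)/def2-TZVP//B3LYP-D3(BJ)/def2-SVP in the gas phase that comes to 13.6 kcal/mol. The blind forecast of 16.0 kcal/mol for the barrier in electronic energy above the complex of the two partners at PBE0-D3(BJ)/def2-TZVP//B3LYP-D3(BJ)/def2-SVP in the gas phase lies 2.4 kcal/mol over the calculated value. The step ends with a reaction energy in electronic energy between the minima at the two ends of the path at PBE0-D3(BJ)/def2-TZVP//B3LYP-D3(BJ)/def2-SVP in the gas phase that comes to -41.1 kcal/mol.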